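In `C/[CH:4]=[CH:9]\[N:8](O)[CH:3]=O>>C[CH:4]([CH:3]=O)/[CH:9]=[N:8]\O`, the groups on and next to the reacting atoms can be read directly from the drawing. C4 bears a methyl group and a hydrogen, C9 bears a hydrogen, and a double bond joins these two carbons. N8 stands on C9 and carries a hydroxyl group beside the formyl carbon C3, which bears a hydrogen and a doubly bonded oxygen. The steps of its class are taken from two public data sets and computed anew: those in which the same pattern of bonds between the same elements forms, breaks and changes in order.

The reactant is an open chain in which the methyl group and N8 stand cis across the C9-C4 double bond as drawn. N8 has three single bonds, to two carbons and an oxygen. The reacting atoms are strung in the sequence C3, N8, C9, C4, and C3 and C4 stand at its two ends, with no bond between them. The methyl carbon, the hydroxyl oxygen and the formyl oxygen lie outside the bonds that change.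

In the step, N8-C3 breaks and C3-C4 forms as a new bond, and the formyl group passes from N8 to C4, the alkene carbon that bears no nitrogen. N8-C9 rises to a double bond, and C9-C4 drops to a single bond. At the saddle point, C3, C4, C9 and N8 form a ring of four atoms. The product `C[CH:4]([CH:3]=O)/[CH:9]=[N:8]\O` is an aldehyde whose C4 now bears the formyl group, the methyl group, a hydrogen and C9. Its new double bond makes an oxime unit, with the hydroxyl group on N8 cis to C4 as drawn.

Electronic energies in the gas phase, barriers from the minimum at the reactant end of the path; both levels on geometries from B3LYP-D3(BJ)/def2-SVP. This step's barrier reads 62.4 kcal/mol at B3LYP/def2-SVP and 61.5 kcal/mol at B3LYP-D3(BJ)/def2-SVP, a move by -0.9 kcal/mol. Of its class 196 steps are computed alike: for them that move has a median of -0.1 kcal/mol, and eight of ten lie between -1.3 kcal/mol and +0.7 kcal/mol: this step lies inside that span. Between B3LYP/def2-SVP and B3LYP-D3(BJ)/def2-SVP the class's median move is small, -0.1 kcal/mol: on a next step of this class computed alike it is the allowance that counts: 1.2 kcal/mol around the barrier at B3LYP/def2-SVP with the median added, as in eight of ten or more of these steps. For this step the sum is 62.3 kcal/mol and the barrier at B3LYP-D3(BJ)/def2-SVP 61.5 kcal/mol: 0.8 kcal/mol apart, within the allowance; without the median added the miss is 0.9 kcal/mol; this step is one of the 196 steps counted.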